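Take the step as drawn, and keep your eye on the bonds that have to be made and broken: `C[C:7](=[O:6])[N:9](c1ccc(Cl)cc1)[SiH3:3]>>C/[C:7]([O:6][SiH3:3])=[N:9]\c1ccc(Cl)cc1`. As drawn, from left to right, this step is a 1,3-shift of a silyl group from nitrogen to oxygen. What has to be made? Si3-O6, a new bond between silicon and oxygen. What has to be broken? Si3-N9, the bond that holds the silyl group on nitrogen in the reactant. What is the molecule on the left? It is an amide: C7 carries a methyl group, a double bond to O6 and a single bond to N9. N9 bears the silyl group and a para-chlorophenyl ring, and it has no hydrogen. Si3 carries three hydrogens, and its fourth bond goes to N9. And the molecule on the right? It is a silyl imidate, an isomer of the reactant. C7-O6 drops to a single bond, and N9-C7 rises to a double bond. O6 now has two neighbours, C7 and Si3. N9 also has two neighbours, C7 and the para-chlorophenyl ring. Electronic energies in the gas phase are used throughout; reaction energies are differences between the reactant and the product, each at its lowest located minimum; one set of geometries, optimised at B3LYP-D3(BJ)/def2-SVP, serves both levels. For this step the calculation gives a reaction energy of 2.6 kcal/mol at B3LYP-D3(BJ)/def2-SVP and of 1.2 kcal/mol at ωB97M-V/def2-TZVP; that is a shift of -1.4 kcal/mol. Within the class, over 201 counted steps, the median shift is -1.7 kcal/mol and eight of ten fall between -2.9 kcal/mol and -1.3 kcal/mol; among those counted, this step lies inside that span. For a further step in this class, the class's rule gives that step's reaction energy at ωB97M-V/def2-TZVP as the one at B3LYP-D3(BJ)/def2-SVP less 1.7 kcal/mol, usually to within 1.2 kcal/mol, as far as that span reaches from the median; such a margin covers the move from one level to the other and says nothing of the error left at the second; a margin of more than half the median (1.2 kcal/mol on 1.7 kcal/mol) leaves the sign of the shift settled in eight cases of ten and its size open between -2.9 kcal/mol and -1.3 kcal/mol: what carries over is which way, not how far. Worked on this step, 2.6 kcal/mol less 1.7 kcal/mol makes 0.9 kcal/mol; the value computed at ωB97M-V/def2-TZVP is 1.2 kcal/mol; the difference, 0.3 kcal/mol, is inside the margin; the rule aside, 1.4 kcal/mol separates the value at B3LYP-D3(BJ)/def2-SVP from the value at ωB97M-V/def2-TZVP.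

How often such an estimate holds was counted on some computed cases of the class; for further cases it may hold less often.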